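I start with what is drawn. The reaction is `C/[N+:7]([CH2-:4])=[CH:8]\C.C[C:3]#[C:6]CO>>C[N:7]1[CH2:4][C:6](CO)=[C:3](C)[C@H:8]1C`. One reactant, `[CH2-:4]/[N+:7](C)=[CH:8]/C`, has a positive nitrogen N7, a negative methylene end C4, and a double bond from N7 to C8. N7 and C8 each carry a methyl group. The other reactant, `C[C:3]#[C:6]CO`, is an alkyne: C3 carries a methyl group and C6 carries hydroxymethyl. The second member swaps that alkyne for `C[C:3]#[C:6]OC`. Now C6 carries methoxy, and C3 keeps its methyl group.

Where does the change sit? Right on a reacting atom. Two bonds form, C8-C3 and C4-C6, and C6 gains one of them. In hydroxymethyl a methylene carbon stands between C6 and the oxygen. In methoxy the oxygen is bonded to C6 itself. The product ring has five atoms: N7, C4, C6, C3 and C8. C8-N7 drops to a single bond, and the triple bond C3-C6 ends as a double bond in both products.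

What would one expect from this? The forecaster reasoned that the filled orbital of the dipole would feed the empty orbital of the alkyne. It thought the hydroxymethyl alkyne would act as a plain dialkyl alkyne with a normal empty orbital. The forecaster argued that the oxygen on C6 would push electron density into the triple bond and raise the empty orbital. It reasoned that this oxygen would shield C6 from attack by C4. The forecaster concluded that the methoxy member would have the higher barrier, and it guessed a definite gap between the two.

Unless the sentence names something else, read every energy as electronic energy at ωB97M-V/def2-TZVP on geometries from B3LYP-D3(BJ)/def2-SVP in the gas phase and every barrier as measured from the separated molecules. On the order of the two members, the blind forecast that the hydroxymethyl member would have the lower barrier holds: the barrier in electronic energy above the separated molecules at ωB97M-V/def2-TZVP//B3LYP-D3(BJ)/def2-SVP in the gas phase for the methoxy member, -0.4 kcal/mol, is higher than that for the hydroxymethyl member, -1.8 kcal/mol. As for the size of the difference, the blind forecast of 4.0 kcal/mol for the gap by which the hydroxymethyl member would lie below the other, both barriers taken in electronic energy above the separated molecules at ωB97M-V/def2-TZVP//B3LYP-D3(BJ)/def2-SVP in the gas phase, came out 2.6 kcal/mol too large. Stated from one member to the other, the barrier in electronic energy above the separated molecules at ωB97M-V/def2-TZVP//B3LYP-D3(BJ)/def2-SVP in the gas phase of the methoxy member lies 1.4 kcal/mol above that of the hydroxymethyl member.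

Now I look at each transition state. The change sits on C6. The next bond to ask about is C4-C6, and beside it C8-C3. The bond orders are of Wiberg's kind, in the IAO basis, at B3LYP-D3(BJ)/def2-SVP. How far has each bond come? The two members are about the same in the mean share of their change in bond order that the two forming bonds have made, the share of its change in bond order that C8-C3 has made and the share of its change in bond order that C4-C6 has made, all at the transition state. At the transition state of the hydroxymethyl member, C4-C6 and C8-C3 are about equally far along. Where on the path do the two saddle points stand? The transition state is early in both members. How evenly do the two new bonds change? The synchronicity at the transition state of the methoxy member, 0.84, is smaller than that at the transition state of the hydroxymethyl member, 0.98.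

Where does the step end? In the ring I counted above. The reaction energy in electronic energy between the separate, relaxed molecules of the two sides at ωB97M-V/def2-TZVP//B3LYP-D3(BJ)/def2-SVP in the gas phase for the hydroxymethyl member, -91.6 kcal/mol, is higher than that for the methoxy member, -98.9 kcal/mol. One thing remains: how the two barriers look on the geometry calculation. The barrier in electronic energy above the separated molecules at B3LYP-D3(BJ)/def2-SVP in the gas phase for the hydroxymethyl member, -3.8 kcal/mol, is lower than that for the methoxy member, -2.1 kcal/mol.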